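In `C/[N+:9]([CH2-:4])=[CH:3]/C#N.C[Se][CH:6]=[CH2:7]>>C[Se][C@@H:6]1[CH2:4][N:9](C)[C@@H:3](C#N)[CH2:7]1` the bonds to be made are C3-C7 and C4-C6, and no bond has to be broken outright. The step drawn here, read from left to right, is a 1,3-dipolar cycloaddition of an azomethine ylide to an alkene.

The ylide is `[CH2-:4]/[N+:9](C)=[CH:3]\C#N`, a chain of three atoms: C4, N9 and C3. C4 is a methylene end with a formal negative charge. N9 carries a formal positive charge and a methyl group, and it is drawn with a double bond to C3. C3 carries one hydrogen and the cyano group. The two ends of the chain, C4 and C3, are the atoms that take up new bonds. The alkene is `[CH2:7]=[CH:6][Se]C`. Its C6 carries one hydrogen and a methylseleno group, with selenium bound to C6 and to a methyl group, and its C7 is a plain methylene end. The pairing as drawn puts the cyano-bearing C3 on the methylene end C7, and the methylene end C4 on the selenium-bearing C6. C7-C6 drops to a single bond, and so does C3-N9. C4-N9 is drawn as a single bond on both sides of the reaction. The transition state of this step has the endo shape.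

The product `C[Se][C@H:6]1[CH2:7][C@H:3](C#N)[N:9](C)[CH2:4]1` is a neutral five-membered ring of four carbons and one nitrogen. Its new bonds close that ring, and the drawn formal charges are gone. C3 now bears the cyano group and one hydrogen, C6 bears the methylseleno group and one hydrogen, and N9 is a ring nitrogen that keeps its methyl group. C4 and C7 are ring methylene groups, and C3 and C6 are drawn as stereocentres.

Counted from the complex of the two partners: electronic energies, gas phase, geometries from B3LYP-D3(BJ)/def2-SVP throughout. From the separated molecules this step's barrier at B3LYP-D3(BJ)/def2-SVP reads -1.4 kcal/mol: the minus sign means that the saddle point lies below them; they first bind to a complex 5.7 kcal/mol below them, and from that complex the barriers here are counted. Keep basis-set superposition in mind: with a double-zeta basis, partners that sit close use each other's basis functions, so the complex and the saddle point both come out a few kcal/mol too low relative to the separated molecules. At B3LYP-D3(BJ)/def2-SVP this step's barrier is 4.3 kcal/mol, at ωB97M-V/def2-TZVP 5.6 kcal/mol: a move by +1.3 kcal/mol. That move has a median of +1.5 kcal/mol in its class (308 steps computed alike) and runs from +0.4 kcal/mol to +2.5 kcal/mol in eight of ten: this step lies inside that span. For a next step of this class computed alike: add the class's median to the barrier at B3LYP-D3(BJ)/def2-SVP and allow for 1.1 kcal/mol: in eight of ten or more of these steps the sum lay that near the barrier at ωB97M-V/def2-TZVP. On this step itself 4.3 kcal/mol with the median added gives 5.8 kcal/mol, 0.2 kcal/mol from the 5.6 kcal/mol at ωB97M-V/def2-TZVP: within that allowance; without the median added the miss is 1.3 kcal/mol; this step is itself among the 308 steps counted.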